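Which bonds change in the step `COC(=O)[C@:8]12[C@H](F)C[C@H:5]([CH:6]=[CH:3]1)[O:7][C:4]2=O>>COC(=O)[C:8]1=[CH:3][CH:6]=[CH:5]C[C@H]1F.O=[C:4]=[O:7]`, and what stands at the reacting atoms?

The step drawn here, read from left to right, is a retro-Diels-Alder loss of carbon dioxide from the bicyclic adduct of a 2-pyrone and an alkene.

The bonds to break are C8-C4 and C5-O7. O7-C4 rises to a double bond, and C4, which already carries a carbonyl oxygen, becomes the carbon of carbon dioxide, `O=C=O`. C8-C3 rises to a double bond, C3-C6 drops to a single bond, and C6-C5 rises to a double bond. The reactant `COC(=O)[C@:8]12[C@H](F)C[C@H:5]([CH:6]=[CH:3]1)[O:7][C:4]2=O` is a bicycle with C8 and C5 as its bridgeheads, joined by three bridges of two atoms each: the alkene pair C3 and C6, the cyclic ester unit C4 and O7, and a saturated pair of carbons, with the methylene group on C5 and the fluorine-bearing carbon on C8. C8 also carries the methyl ester group, and C5 carries one hydrogen. The product `COC(=O)[C:8]1=[CH:3][CH:6]=[CH:5]C[C@H]1F` is a six-membered ring whose two double bonds are linked through C3-C6, with the methyl ester group on C8 and the fluorine on the neighbouring ring carbon.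

No structure was relaxed in a solvent model: each such model acts on the gas-phase geometries as they are; barriers are told in electronic energy, at B3LYP-D3(BJ)/def2-SVP; as its zero a barrier has the reactant at its lowest located minimum. In a conductor-like polarizable continuum model of acetonitrile this step's barrier is 25.8 kcal/mol; in the SMD (solvation model based on density) continuum model of acetonitrile it is 26.0 kcal/mol: the change of model shifts the barrier by +0.2 kcal/mol. Among the steps counted for the class, 400 in all, the shifts centre on a median of +0.3 kcal/mol, with eight of ten inside +0.1 kcal/mol to +0.4 kcal/mol; this step is one of the counted; it lies within that span. As for a further step of this class, the barrier in the SMD model of acetonitrile is estimated as the one in the conductor-like model of acetonitrile plus 0.3 kcal/mol; the margin that goes with the estimate is 0.2 kcal/mol (so far does the span reach from its median); what the margin covers is the shift's spread among the counted steps, not a model's error; more than half of the median shift is margin here (0.2 kcal/mol of 0.3 kcal/mol): the direction carries to a further step, the size much less so. Carried out on this step, the rule gives 25.8 kcal/mol plus 0.3 kcal/mol, that is 26.1 kcal/mol; computed in the SMD model of acetonitrile, the barrier is 26.0 kcal/mol, a distance of 0.1 kcal/mol, inside the margin; the barrier in the conductor-like model of acetonitrile, left as it is, lies 0.2 kcal/mol from the value computed in the SMD model of acetonitrile.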